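Which bonds have to be made and which broken, atom by atom, in `Cc1cc(C2CC2)c[n:9]c1.C[C:2](=[O:3])[O:8][OH:5]>>Cc1cc(C2CC2)c[n+:9]([O-:5])c1.C[C:2]([OH:3])=[O:8]`?

As drawn, from left to right, this step is an oxidation of a pyridine at nitrogen to its N-oxide by a peracid.

Which molecules stand on the left? `Cc1c[n:9]cc(C2CC2)c1` is a pyridine: a six-membered ring with one nitrogen atom, carrying a methyl group and a cyclopropyl group. Its ring nitrogen is N9, formally neutral. The methyl and cyclopropyl groups stand meta to N9, and the positions ortho to it bear hydrogen. The partner `C[C:2](=[O:3])[O:8][OH:5]` is the peracid. In it C2-O3 is a double bond and O8-C2 a single bond, O5-O8 is the peroxide link, and O5-H5 closes the chain.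

Which bonds are new on the right, and which are gone? N9-O5 forms and H5-O3 forms. O5-O8 breaks and O5-H5 breaks. C2-O3 drops to a single bond, and O8-C2 rises to a double bond.

What are the two products? `Cc1cc(C2CC2)c[n+:9]([O-:5])c1` is the N-oxide: N9 bears a formal positive charge and O5 a formal negative charge, and N9 is the one atom bonded to O5. `C[C:2]([OH:3])=[O:8]` is a carboxylic acid, with the former H5 on O3 and O8 as its carbonyl oxygen. The two formal charges of the N-oxide cancel, and the other three molecules carry none.

Which heavy atom changes molecule? O5 alone: it starts in the peracid and ends on the pyridine ring's nitrogen.

The class is one in which two molecules become two others; each reaction energy is the difference between the separate, relaxed molecules of the two sides: what the product side has, less what the reactant side has; a single level serves throughout, B3LYP-D3(BJ)/def2-SVP in the gas phase, for geometries and harmonic frequencies too; each species counts as an ideal gas at 1 atm, 298.15 K; what is called the entropy term is minus the temperature times the change of entropy: plus where entropy is lost, minus where it is gained. For this step the calculation gives a reaction energy of -26.2 kcal/mol in electronic energy and of -25.3 kcal/mol in free energy: its correction is +0.9 kcal/mol. By itself the entropy term is +0.3 kcal/mol: no molecule is gained or lost, so almost none of the free motion becomes vibration, or vibration free motion; the rest of the correction, +0.6 kcal/mol, is zero-point energy and thermal enthalpy. Over 2,488 computed steps of every class in which two molecules become two others (up to 24 non-hydrogen atoms), the corrections have +1.9 kcal/mol as their median, and four in five of them lie from -0.1 kcal/mol to +3.9 kcal/mol; for a similar step of a class not counted here the rule by the count of molecules lets the electronic reaction energy stand as the estimate; margin 3.9 kcal/mol. A step run backwards has the opposite correction, though, so that estimate holds only for steps like those counted. Within the class, over 58 counted steps, the correction has its median at +1.0 kcal/mol; +0.8 kcal/mol to +1.7 kcal/mol holds four of five; this step lies inside that range. To estimate the reaction energy in free energy of a further step of this class, add 1.0 kcal/mol to its electronic reaction energy and allow a margin of 0.7 kcal/mol, and at least four in five of the counted corrections lie that near the median; the two margins come from how far the corrections scatter; the error of the level itself is in neither; the class's margin, 0.7 kcal/mol, is more than half of its median correction's 1.0 kcal/mol: the class's rule tells the sign of the correction rather than its size. Worked on this step, the rule by the count of molecules keeps -26.2 kcal/mol; the calculation has -25.3 kcal/mol; the two lie 0.9 kcal/mol apart, inside the count's margin of 3.9 kcal/mol. With the class's median instead, -26.2 kcal/mol plus 1.0 kcal/mol makes -25.2 kcal/mol, 0.1 kcal/mol away from the computed -25.3 kcal/mol, inside the class's margin of 0.7 kcal/mol; of the two the class's rule lands nearer.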